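As drawn, `CN[C@@H:7](CO)[C:8]#[N:9]` carries four different things on C7: a hydrogen, a methylamino group, a hydroxymethyl group and the cyano group, which is attached through its carbon C8. In the product `CN[C@@H:7](CO)[N+:9]#[C-:8]` the same two-atom unit is attached through its nitrogen N9, which now bears a formal positive charge, while the terminal C8 bears a formal negative one. The methylamino and hydroxymethyl groups are drawn unchanged on both sides, and the configuration at C7 is written with the same descriptor in the labelled structures. The step therefore comes to two events at one carbon: C7-C8 breaks and C7-N9 forms, with the triple bond between C8 and N9 retained in the drawing.

The saddle point and the minima on both sides of it were optimised at B3LYP-D3(BJ)/def2-SVP in the gas phase; every other level discussed below is a single point on those structures. Two questions are open. How high is the barrier for turning the cyano unit around on C7? And how far does the number depend on the level that is named with it?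

On conventions, barriers are counted from the minimum at the reactant end of the path; unless something else is named they are given in electronic energy, in the gas phase, at B3LYP-D3(BJ)/def2-SVP. For this rearrangement, the barrier in electronic energy above the minimum at the reactant end of the path in the gas phase, always with the saddle point and the minima on both sides as optimised at B3LYP-D3(BJ)/def2-SVP, comes to 48.9 kcal/mol at B3LYP-D3(BJ)/def2-SVP, 49.8 kcal/mol at B3LYP/def2-SVP, 48.0 kcal/mol at M06-2X/def2-TZVP and 46.6 kcal/mol at ωB97M-V/def2-TZVP.

The energy of reaction is a separate matter. The geometry's own level yields a reaction energy of 16.1 kcal/mol in electronic energy between the minima at the two ends of the path at B3LYP-D3(BJ)/def2-SVP in the gas phase. Leaving out the dispersion term results in a reaction energy of 16.4 kcal/mol in electronic energy between the minima at the two ends of the path at B3LYP/def2-SVP//B3LYP-D3(BJ)/def2-SVP in the gas phase. The two single-point levels with the triple-zeta basis follow in turn, with a reaction energy of 16.0 kcal/mol in electronic energy between the minima at the two ends of the path at M06-2X/def2-TZVP//B3LYP-D3(BJ)/def2-SVP in the gas phase and a reaction energy of 16.3 kcal/mol in electronic energy between the minima at the two ends of the path at ωB97M-V/def2-TZVP//B3LYP-D3(BJ)/def2-SVP in the gas phase.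

What remains is the size of each shift in the barrier. As to the dispersion correction, at B3LYP-D3(BJ)/def2-SVP, in electronic energy, the D3(BJ) dispersion term moves the barrier, counted from the minimum at the reactant end of the path, by 0.9 kcal/mol, which counts as about the same. Next in the sequence of levels, set against B3LYP-D3(BJ)/def2-SVP, M06-2X/def2-TZVP//B3LYP-D3(BJ)/def2-SVP moves the barrier, counted from the minimum at the reactant end of the path, by 0.9 kcal/mol, which counts as about the same, both in electronic energy in the gas phase. For the remaining level, set against B3LYP-D3(BJ)/def2-SVP, ωB97M-V/def2-TZVP//B3LYP-D3(BJ)/def2-SVP lowers the barrier, counted from the minimum at the reactant end of the path, by 2.4 kcal/mol, both in electronic energy in the gas phase.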